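Student: When these two molecules close a ring, what does the journey from start to finish look like, bond by bond?

Let us begin with what the drawings tell us. One partner is `[CH:6]#[N+:3][O-:1]`, a chain of three heavy atoms: C6 carries a hydrogen and is drawn with a triple bond to N3, N3 bears a formal positive charge, and O1 at the other end bears a formal negative charge. The other partner is `CC(C)C(=O)[CH:4]=[CH2:8]`. Its alkene runs from C4 to C8. C8 is a plain methylene end, while C4 carries one hydrogen and the ketone carbonyl, and on the other side of that carbonyl sits an isopropyl group. The product is `CC(C)C(=O)[C@@H:4]1[CH:6]=[N:3][O:1][CH2:8]1`, a ring of five atoms as drawn, with the ketone side chain still attached to C4.

Comparing the two sides of the equation gives the list of changes. C6-C4 forms and O1-C8 forms, and these two new bonds tie the ends of the three-atom chain to the two alkene carbons. C6-N3 drops to a double bond. C4-C8 drops to a single bond. At the transition state the reacting atoms make a ring of five atoms, and the enone is s-trans.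

That leaves the questions the drawings cannot answer. How high is the barrier? Where on the path does the transition state lie? Do the bonds change in one go or in separate episodes? And where do the atoms stand near each end of the path?

Two conventions come before any number. For the bonds, bond orders are Wiberg bond orders in the IAO basis. For the energies, energies are given in electronic energy at B3LYP-D3(BJ)/def2-SVP in the gas phase, unless something else is named, and a barrier is counted from the complex of the two partners.

Now walk the path from the reactant end, watching the two gaps that have to close, the one at carbon and the one at oxygen. In the calculation, at 26% of the stretch of the path in which the bonds change the electronic energy at B3LYP-D3(BJ)/def2-SVP in the gas phase is 13.1 kcal/mol above the complex of the two partners, with C6-C4 at 2.33 Å (bond order 0.18), O1-C8 at 2.36 Å (0.17).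

The next thing to locate is the top of the hill. The computed path shows that the transition state lies at 36% of the stretch of the path in which the bonds change. Judged by how far the bond changes have come, the transition state is early. The height there is a barrier in electronic energy above the complex of the two partners at B3LYP-D3(BJ)/def2-SVP in the gas phase that comes to 14.2 kcal/mol. On the same geometries, the second method yields a barrier in electronic energy above the complex of the two partners at ωB97M-V/def2-TZVP//B3LYP-D3(BJ)/def2-SVP in the gas phase that comes to 16.6 kcal/mol.

What about the manner in which the bonds change? Here along the path the bonds change in one stage. For each new bond the midpoint of its change can be given: C6-C4 is half changed at 49% of the stretch of the path in which the bonds change, and O1-C8 is half changed at 55% of that stretch.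

Finally, look at the product end, where the two contacts are to be read as ring bonds and the energy tells where the system has arrived. According to the calculation, at 96% of the stretch of the path in which the bonds change the electronic energy at B3LYP-D3(BJ)/def2-SVP in the gas phase is 25.7 kcal/mol below the complex of the two partners, with C6-C4 at 1.55 Å (bond order 0.94), O1-C8 at 1.64 Å (0.84).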